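One group is what we change: the fluoro group on the carbon beside the carbonyl of `O=CCF` is replaced by an oxazol-2-yl group, giving `O=CCc1ncco1`. Everything else stays, including the partner, `C=C/C=C/c1ccco1`. Let's write the fluoro member out in full: `c1coc(/[CH:4]=[CH:1]/[CH:7]=[CH2:2])c1.FC[CH:9]=[O:8]>>FC[C@@H:9]1[C@H:4](c2ccco2)[CH:1]=[CH:7][CH2:2][O:8]1`.

Reading the labels, the carbonyl carbon is C9 and its oxygen is O8, while the two ends of the diene are C4 and C2. C4 carries the furan ring. Two bonds form, C4-C9 and C2-O8, and a six-membered ring closes. Within that ring C1-C7 rises to a double bond, while C4-C1, C7-C2 and C9-O8 each drop to a single bond. Where does the changed group sit? It stands on the carbon bonded to C9, next to an atom that gains a bond, and it takes part in neither new bond itself.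

Two questions go on the board. What does the swap do to the barrier? And what does it do at the two new bonds?

For the energies we fix our terms: the level is ωB97M-V/def2-TZVP//B3LYP-D3(BJ)/def2-SVP in the gas phase, the energies are given in electronic energy and a barrier is counted from the separated molecules, unless something else is named. Going across the pair, from the fluoro member to the oxazol-2-yl member the barrier in electronic energy above the separated molecules at ωB97M-V/def2-TZVP//B3LYP-D3(BJ)/def2-SVP in the gas phase goes down by 1.7 kcal/mol, from 24.6 kcal/mol to 22.9 kcal/mol.

Now we put the two transition states side by side, each with its ring of six reacting atoms, endo in both members. For how far the bonds have moved, the bond orders are of Wiberg's kind, in the IAO basis and the charges are IAO charges, at B3LYP-D3(BJ)/def2-SVP. The changed group stands one atom away from C9. The bond to take up now is C4-C9, and then C2-O8. How do these two stand in the fluoro member? At the transition state of the fluoro member, C4-C9 and C2-O8 are about equally far along. And across the pair, with the charges on the four atoms that gain a bond? The two members are about the same in the share of its change in bond order that C4-C9 has made, the share of its change in bond order that C2-O8 has made, the charge on C4, the charge on C2, the charge on C9 and the charge on O8, all at the transition state. Where on the path does each saddle point stand? The transition state is central in both members.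

Now the end of the step, with the relaxed products set against the separated molecules. The reaction energy in electronic energy between the separate, relaxed molecules of the two sides at ωB97M-V/def2-TZVP//B3LYP-D3(BJ)/def2-SVP in the gas phase for the fluoro member, -25.2 kcal/mol, is higher than that for the oxazol-2-yl member, -26.4 kcal/mol. Back to the barriers once again, now as the geometry calculation has them: the barrier in electronic energy above the separated molecules at B3LYP-D3(BJ)/def2-SVP in the gas phase for the fluoro member, 19.2 kcal/mol, and that for the oxazol-2-yl member, 18.6 kcal/mol, are about the same.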